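Notes to self on the nitrile-to-isonitrile shift in `N#CCCC#N`, labelled `N#CC[CH2:1][C:6]#[N:4]`. Reading the drawing: C1 is a methylene carbon. On one side it carries the cyano group made of C6 and N4, joined through C6. On the other side it is bonded to a second methylene, which holds the other cyano group. That far cyano group appears unchanged in the product `N#CC[CH2:1][N+:4]#[C-:6]`, so it is a spectator as drawn. In the product C1 is attached to N4, which now has a formal positive charge, and C6 is terminal with a formal negative charge.

Two bonds change in the same step. C6-C1 breaks. N4-C1 forms. The C6 to N4 link is drawn triple on both sides. At the saddle point the reacting atoms C1, C6 and N4 form a ring of three atoms.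

The saddle point and the minima on both sides were optimised at B3LYP-D3(BJ)/def2-SVP; every other level is a single point on those structures. Before any energy, the convention: unless something else is named, an energy here is an electronic energy at B3LYP-D3(BJ)/def2-SVP in the gas phase, and a barrier is counted from the minimum at the reactant end of the path.

How high is the climb at the geometry's own level? The calculation gives a barrier of 64.1 kcal/mol in electronic energy above the minimum at the reactant end of the path at B3LYP-D3(BJ)/def2-SVP in the gas phase. For the two ends of the path it gives a 20.1 kcal/mol reaction energy in electronic energy between the minima at the two ends of the path at B3LYP-D3(BJ)/def2-SVP in the gas phase.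

How much does each number move when the level changes? Take the closest name to begin with, the same level minus its dispersion term. Here the calculation gives a barrier of 64.4 kcal/mol in electronic energy above the minimum at the reactant end of the path at B3LYP/def2-SVP//B3LYP-D3(BJ)/def2-SVP in the gas phase. As for the shift, set against B3LYP-D3(BJ)/def2-SVP, B3LYP/def2-SVP//B3LYP-D3(BJ)/def2-SVP moves the barrier, counted from the minimum at the reactant end of the path, by 0.3 kcal/mol, which counts as about the same, both in electronic energy in the gas phase. The end-to-end value comes out as a 20.3 kcal/mol reaction energy in electronic energy between the minima at the two ends of the path at B3LYP/def2-SVP//B3LYP-D3(BJ)/def2-SVP in the gas phase.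

Next, the first of the two levels with the other basis set. The calculation gives a barrier of 59.4 kcal/mol in electronic energy above the minimum at the reactant end of the path at M06-2X/def2-TZVP//B3LYP-D3(BJ)/def2-SVP in the gas phase. In terms of the shift, set against B3LYP-D3(BJ)/def2-SVP, M06-2X/def2-TZVP//B3LYP-D3(BJ)/def2-SVP lowers the barrier, counted from the minimum at the reactant end of the path, by 4.6 kcal/mol, both in electronic energy in the gas phase. Between the end minima it gives a 19.9 kcal/mol reaction energy in electronic energy between the minima at the two ends of the path at M06-2X/def2-TZVP//B3LYP-D3(BJ)/def2-SVP in the gas phase.

Then the remaining level on the same structures. For the ends of the path the calculation gives a 20.3 kcal/mol reaction energy in electronic energy between the minima at the two ends of the path at ωB97M-V/def2-TZVP//B3LYP-D3(BJ)/def2-SVP in the gas phase. For the climb it gives a barrier of 58.6 kcal/mol in electronic energy above the minimum at the reactant end of the path at ωB97M-V/def2-TZVP//B3LYP-D3(BJ)/def2-SVP in the gas phase. As for the shift, set against B3LYP-D3(BJ)/def2-SVP, ωB97M-V/def2-TZVP//B3LYP-D3(BJ)/def2-SVP lowers the barrier, counted from the minimum at the reactant end of the path, by 5.5 kcal/mol, both in electronic energy in the gas phase.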